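I read the drawn structures before anything else. The hydrogen member is `C=[C:5]([NH2:8])[CH2:7][C:6]#N`, the amino member is `C=[C:5]([NH:8]N)[CH2:7][C:6]#N`. In both, C5 is an alkene carbon that carries N8 and the methylene carbon C7. C7 carries the nitrile carbon C6. The one change sits directly on N8: a hydrogen in one reactant, an amino group in the other. N8 is an atom that gives up one bond and takes on another, so the change stands on a reacting atom.

I list the bonds. N8-C6 forms. C7-C6 breaks. C5-N8 breaks. On the product side stand `C=C=C` and either `N#CN` or `N#CNN`. The reacting atoms make a ring of four atoms at the saddle point.

What would one say from the structures alone? The forecaster reasoned that the lone pair on N8 reaches for C6 while its bond to C5 loosens. It reasoned that a neighbouring nitrogen lone pair would push the N8 lone pair up in energy and make N8 the better nucleophile. The forecaster argued that N8 would then share less with the alkene, and that the amino reactant would be less stabilised. It expected the extra nitrogen to take up some developing positive character at N8 as well. The forecaster expected the amino member to have the lower barrier.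

I need energies now, and their convention: the level is B3LYP-D3/TZVP in the gas phase and the energies are given in electronic energy, unless something else is named; a barrier is counted from the reactant as the data set optimised it on its own. The energies are the RGD1 data set's own, at B3LYP-D3/TZVP; the set assigned each saddle point to its reaction with a trained classifier and reports no path followed from any of them at a DFT level; bond orders and charges are ours, at B3LYP-D3(BJ)/def2-SVP on the data set's geometries. On which member: the blind forecast that the amino member would have the lower barrier holds: the barrier in electronic energy at B3LYP-D3/TZVP in the gas phase (above the reactant as the data set optimised it on its own) for the amino member, 86.0 kcal/mol, is lower than that for the hydrogen member, 91.7 kcal/mol. As for the size of the gap, the blind forecast of 3.0 kcal/mol for the gap by which the amino member would lie below the other, both barriers taken in electronic energy at B3LYP-D3/TZVP in the gas phase (above the reactant as the data set optimised it on its own), came out 2.7 kcal/mol too small. Stated from one member to the other, the barrier in electronic energy at B3LYP-D3/TZVP in the gas phase (above the reactant as the data set optimised it on its own) of the amino member lies 5.7 kcal/mol below that of the hydrogen member.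

I turn to the two saddle points, bond by bond. The changed group stands on N8. I ask about the new bond at N8: N8-C6 at the transition state of the hydrogen member, 1.48 Å, and that bond at the transition state of the amino member, 1.50 Å, are about the same. Then the bond that N8 gives up: C5-N8 at the transition state of the hydrogen member, 2.08 Å, and N8-C5 at the transition state of the amino member, 2.06 Å, are about the same. Then the carbon-carbon bond across the ring: C7-C6 at the transition state of the amino member, 1.80 Å, is longer than that bond at the transition state of the hydrogen member, 1.73 Å.

How far has each bond changed? One definition is needed: by bond order is meant the Wiberg bond order in the IAO basis, at B3LYP-D3(BJ)/def2-SVP on the data set's geometries. Within the hydrogen member, at the transition state of the hydrogen member, C7-C6 is less advanced than N8-C6, and at the transition state of the hydrogen member, C7-C6 is less advanced than C5-N8. Within the amino member, at the transition state of the amino member, C7-C6 is less advanced than N8-C6, and at the transition state of the amino member, N8-C5 is further along than C7-C6. Averaged over the bonds, the mean share of their change in bond order that the three forming and breaking bonds have made at the transition state of the hydrogen member, 59%, and that at the transition state of the amino member, 60%, are about the same. On the evenness of the change, the synchronicity at the transition state of the hydrogen member, 0.83, and that at the transition state of the amino member, 0.88, are about the same. I note both positions: the transition state of the hydrogen member is central, and the transition state of the amino member is late.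

I check the product side too: the reaction energy in electronic energy at B3LYP-D3/TZVP in the gas phase (between the molecules of the two sides, each as the data set optimised it on its own) for the hydrogen member, 37.9 kcal/mol, and that for the amino member, 38.4 kcal/mol, are about the same.

Which distance at the transition state goes with the barrier in this pair?

In this pair the lower barrier in electronic energy at B3LYP-D3/TZVP in the gas phase goes with the longer C7-C6 distance at the transition state.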